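Two groups stand beside the reacting atoms in `N#CC[N:1]=[N+:7]=[N-:4].C1CC1[C:9]#[CH:2]>>N#CC[n:1]1[n:7][n:4][c:9](C2CC2)[cH:2]1`: a cyanomethyl group on the azide and a cyclopropyl ring on the alkyne. As drawn, from left to right, this step is a 1,3-dipolar cycloaddition of an azide to an alkyne.

The azide `N#CC[N:1]=[N+:7]=[N-:4]` is a chain of three nitrogen atoms, N1, N7 and N4. N1 carries the methylene carbon of the cyanomethyl group, which places the cyano group one carbon away from the reacting chain. N7, in the middle, bears the formal positive charge. N4, at the open end, bears the formal negative charge and has no substituent. The alkyne `C1CC1[C:9]#[CH:2]` is terminal: C2 carries a hydrogen, and C9 carries the three-membered cyclopropyl ring, attached through one of its ring carbons. A triple bond joins C2 and C9. Each partner therefore has two distinct reacting ends: N1 is substituted and N4 is open, while C2 bears hydrogen and C9 bears the ring.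

Two bonds form in this step. N1-C2 joins the substituted end of the azide to the hydrogen-bearing carbon of the alkyne. N4-C9 joins the open end of the azide to the carbon bearing the cyclopropyl ring. The product `N#CC[n:1]1[cH:2][c:9](C2CC2)[n:4][n:7]1` holds one new five-membered ring, a triazole built from N1, N7, N4, C9 and C2, and the formal charges of the azide are gone. The pairs N7-N4 and C2-C9 stay bonded and now lie within that ring. The cyano group and the cyclopropyl ring appear in the product as they are drawn in the reactants.

Counted from the separated molecules: electronic energies, gas phase, geometries from B3LYP-D3(BJ)/def2-SVP throughout. This step's barrier is 13.9 kcal/mol at B3LYP-D3(BJ)/def2-SVP and 19.4 kcal/mol at ωB97M-V/def2-TZVP: it moves by +5.5 kcal/mol. Over 131 steps of the class, computed alike, that change has a median of +5.8 kcal/mol; its middle eight tenths run from +5.1 kcal/mol to +6.7 kcal/mol: this step lies inside that span. Add the class's median to a barrier at B3LYP-D3(BJ)/def2-SVP: in eight of ten or more of these steps the sum lay within 0.9 kcal/mol of the barrier at ωB97M-V/def2-TZVP; on a next step of the class allow for as much. For this step too the sum came within the allowance: 19.7 kcal/mol, 0.3 kcal/mol from its barrier at ωB97M-V/def2-TZVP; taken as it is, the barrier at B3LYP-D3(BJ)/def2-SVP misses that at ωB97M-V/def2-TZVP by 5.5 kcal/mol; this step is itself among the 131 steps counted.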